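Which bonds have to be made and broken, atom by atom, in `C[C:6]1=[C:7](CC#N)[CH2:2][S:8](=O)(=O)[CH2:9]1>>C[C:6]([C:7](CC#N)=[CH2:2])=[CH2:9].O=[S:8]=O`?

The step drawn here, read from left to right, is a cheletropic loss of sulfur dioxide from a 3-sulfolene to a diene.

On the left stands one molecule, a five-membered ring of four carbons and one sulfur, and that sulfur carries two oxygens, each by a double bond. On the right stand two molecules, an open-chain diene and sulfur dioxide. The bonds that break are C2-S8 and C9-S8, the two links that tie S8 into the ring. Sulfur dioxide is S8 with its two oxygens. No pair of atoms apart on the left is joined on the right, so the new bonding lies between carbons that are already neighbours. C2-C7 rises to a double bond, and C6-C9 rises to a double bond. C7-C6 drops to a single bond. C2 and C9 are methylene carbons, and on the right each is a methylene end of the diene. C6 bears a methyl group. C7 bears a methylene that carries the cyano group, and on the right C7 and C6 are the two inner carbons of the four-carbon diene unit.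

A reaction energy is the difference between the separate, relaxed molecules of the two sides; the two levels differ in how the energy is computed, not in the structures: the geometries are those of B3LYP-D3(BJ)/def2-SVP; electronic energies in the gas phase are used throughout.

At M06-2X/def2-TZVP this step's reaction energy is 15.9 kcal/mol; at ωB97M-V/def2-TZVP it is 17.0 kcal/mol: the reaction energy shifts by +1.1 kcal/mol.

Among the 493 steps counted for this class, the median shift is +0.8 kcal/mol, with eight of ten between +0.4 kcal/mol and +1.5 kcal/mol; this step, one of those counted, lies inside that span.

As to a further step of the class, its reaction energy at M06-2X/def2-TZVP plus 0.8 kcal/mol stands for the one at ωB97M-V/def2-TZVP; 0.7 kcal/mol is the margin, as far as that span reaches from the median; that margin is on the change of level alone.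

Worked on this step, 15.9 kcal/mol plus 0.8 kcal/mol makes 16.7 kcal/mol; at ωB97M-V/def2-TZVP the calculation gives 17.0 kcal/mol; the two values lie 0.3 kcal/mol apart, inside the margin.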